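Before any number, a sceptic wants the structures on the table: `C[C:2](=[S:5])[O:7][c:6]1cccc(-c2ccc([N+](=O)[O-])cc2)c1>>C[C:2]([S:5][c:6]1cccc(-c2ccc([N+](=O)[O-])cc2)c1)=[O:7]`. Which groups sit on the reacting atoms? On the left side, C2 carries a methyl group and is bonded to S5 and O7. O7 links C2 to C6, a carbon of a benzene ring. That ring bears, meta to C6, a second benzene ring with a nitro group para to the link. What does the right side demand? There C6 is bonded to S5, and O7 is bonded to C2 alone. So C6-S5 forms and C6-O7 breaks. O7-C2 rises to a double bond, and C2-S5 drops to a single bond. As drawn, from left to right, this step is a 1,3 shift of an aryl group from oxygen to sulfur in O-aryl thiono compounds.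

Where do the energies come from? The saddle point and the minima on both sides were optimised at B3LYP-D3(BJ)/def2-SVP, and every other level here is a single point on those geometries. That leaves three things to ask. How high is the barrier at this one saddle point? How far does that number differ from level to level? And where does the product lie against the reactant at each level? Here the level is B3LYP-D3(BJ)/def2-SVP in the gas phase, energies are told in electronic energy and a barrier is measured from the reactant at its lowest located minimum, save where something else is named.

Take the differences before the heights, one after another. Set against B3LYP-D3(BJ)/def2-SVP, M06-2X/def2-TZVP//B3LYP-D3(BJ)/def2-SVP raises the barrier, counted from the reactant at its lowest located minimum, by 4.4 kcal/mol; both barriers are in electronic energy in the gas phase. What does the next level do to the same saddle point? Set against B3LYP-D3(BJ)/def2-SVP, ωB97X-D/def2-TZVP//B3LYP-D3(BJ)/def2-SVP raises the barrier, counted from the reactant at its lowest located minimum, by 2.0 kcal/mol; both barriers are in electronic energy in the gas phase.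

A shift leaves the heights open. What are they? Level after level on the same structures (the saddle point and the minima on both sides, from B3LYP-D3(BJ)/def2-SVP), the barrier in electronic energy above the reactant at its lowest located minimum in the gas phase reads 41.6 kcal/mol at B3LYP-D3(BJ)/def2-SVP, 46.0 kcal/mol at M06-2X/def2-TZVP and 43.6 kcal/mol at ωB97X-D/def2-TZVP.

One question remains: where does the product lie against the reactant? The calculation finds a -11.4 kcal/mol reaction energy between the reactant and the product, each at its lowest located minimum, in electronic energy at B3LYP-D3(BJ)/def2-SVP in the gas phase. Next stands a -11.4 kcal/mol reaction energy between the reactant and the product, each at its lowest located minimum, in electronic energy at M06-2X/def2-TZVP//B3LYP-D3(BJ)/def2-SVP in the gas phase. Then comes a -13.1 kcal/mol reaction energy between the reactant and the product, each at its lowest located minimum, in electronic energy at ωB97X-D/def2-TZVP//B3LYP-D3(BJ)/def2-SVP in the gas phase.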